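The bonds that have to be made and broken can be read straight off the drawing: `CC(=O)O[C:1]1=[CH:6][CH2:4][S:9](=O)(=O)[C@H:5]1C>>CC(=O)O/[C:1]([CH:6]=[CH2:4])=[CH:5]/C.O=[S:9]=O`. C4-S9 breaks and C5-S9 breaks, and S9 leaves with its two oxygens as a small molecule of its own. On the carbon side, C4-C6 rises to a double bond, C1-C5 rises to a double bond, and C6-C1 drops to a single bond. The ester group stays on C1 and the methyl group stays on C5. The ring of the reactant has five atoms, and what remains of it is an open chain of four carbons with a double bond at each end.

The step drawn here, read from left to right, is a cheletropic loss of sulfur dioxide from a 3-sulfolene to a diene.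

The saddle point and the minima on both sides were found at B3LYP-D3(BJ)/def2-SVP in gas phase, and every other level here is a single point on those same structures. How high is the barrier of this step? If I read a barrier in a paper, how much of that number hangs on the level? And what does the reaction energy come to?

Energies are given in electronic energy at B3LYP-D3(BJ)/def2-SVP in the gas phase, unless something else is named, and a barrier is counted from the reactant at its lowest located minimum.

I take the changes one at a time, starting with the dispersion term: at B3LYP-D3(BJ)/def2-SVP, in electronic energy, the D3(BJ) dispersion term moves the barrier, counted from the reactant at its lowest located minimum, by 0.5 kcal/mol, which counts as about the same. Next, in electronic energy in the gas phase, the change from B3LYP-D3(BJ)/def2-SVP to M06-2X/6-311+G(d,p)//B3LYP-D3(BJ)/def2-SVP raises the barrier, counted from the reactant at its lowest located minimum, by 9.4 kcal/mol. For another single point on the same structures, in electronic energy in the gas phase, the change from B3LYP-D3(BJ)/def2-SVP to M06-2X/def2-TZVP//B3LYP-D3(BJ)/def2-SVP raises the barrier, counted from the reactant at its lowest located minimum, by 13.1 kcal/mol. The next one on my list is a further single point: in electronic energy in the gas phase, the change from B3LYP-D3(BJ)/def2-SVP to ωB97X-D/6-311+G(d,p)//B3LYP-D3(BJ)/def2-SVP raises the barrier, counted from the reactant at its lowest located minimum, by 10.1 kcal/mol. For the last single point, in electronic energy in the gas phase, the change from B3LYP-D3(BJ)/def2-SVP to ωB97X-D/def2-SVP//B3LYP-D3(BJ)/def2-SVP raises the barrier, counted from the reactant at its lowest located minimum, by 9.5 kcal/mol.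

Now the barriers themselves, in the same order: keeping the structures of the saddle point and of the minima on both sides as B3LYP-D3(BJ)/def2-SVP gave them, the barrier in electronic energy above the reactant at its lowest located minimum in the gas phase is 22.2 kcal/mol at B3LYP-D3(BJ)/def2-SVP, 21.7 kcal/mol at B3LYP/def2-SVP, 31.6 kcal/mol at M06-2X/6-311+G(d,p), 35.2 kcal/mol at M06-2X/def2-TZVP, 32.3 kcal/mol at ωB97X-D/6-311+G(d,p) and 31.7 kcal/mol at ωB97X-D/def2-SVP.

The other question concerns the two ends of the step, the reactant on one side and the open chain with its departed sulfur on the other. For the optimised structures, the calculation has a reaction energy in electronic energy between the separate, relaxed molecules of the two sides at B3LYP-D3(BJ)/def2-SVP in the gas phase that comes to 9.3 kcal/mol. Beside it stands a reaction energy in electronic energy between the separate, relaxed molecules of the two sides at B3LYP/def2-SVP//B3LYP-D3(BJ)/def2-SVP in the gas phase that comes to 1.3 kcal/mol. The next single point brings a reaction energy in electronic energy between the separate, relaxed molecules of the two sides at M06-2X/6-311+G(d,p)//B3LYP-D3(BJ)/def2-SVP in the gas phase that comes to 15.3 kcal/mol. After that comes a reaction energy in electronic energy between the separate, relaxed molecules of the two sides at M06-2X/def2-TZVP//B3LYP-D3(BJ)/def2-SVP in the gas phase that comes to 18.0 kcal/mol. Then the list has a reaction energy in electronic energy between the separate, relaxed molecules of the two sides at ωB97X-D/6-311+G(d,p)//B3LYP-D3(BJ)/def2-SVP in the gas phase that comes to 13.1 kcal/mol. It closes with a reaction energy in electronic energy between the separate, relaxed molecules of the two sides at ωB97X-D/def2-SVP//B3LYP-D3(BJ)/def2-SVP in the gas phase that comes to 13.5 kcal/mol.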